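`CO[C:6](=[CH2:1])/[CH:9]=[CH:3]/COC/[CH:5]=[CH:4]/C(F)(F)F`

Let us go through this one together, and keep your eyes on the drawing. You have an open chain with a methoxy group on C6, and C6 is double-bonded to the methylene end C1. On its other side C6 is joined to C9, and C9 is double-bonded to C3. So four carbons in a row, C1, C6, C9 and C3, carry two double bonds with one single bond between them. From C3 a link runs on: a methylene group, an oxygen atom, a second methylene group, and then C5. C5 is double-bonded to C4, and C4 carries the trifluoromethyl group. The methoxy group therefore sits next to the reacting atom C1, the trifluoromethyl group sits on the reacting atom C4, and the ether link joins the reacting atoms C3 and C5.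

Here is the step as drawn: `CO[C:6](=[CH2:1])/[CH:9]=[CH:3]/COC/[CH:5]=[CH:4]/C(F)(F)F>>CO[C:6]1=[CH:9][C@H:3]2COC[C@@H:5]2[C@@H:4](C(F)(F)F)[CH2:1]1`. As drawn, from left to right, this step is an intramolecular Diels-Alder reaction.

Two bonds form, C1-C4 and C3-C5. In the drawing, C6-C9 rises to a double bond, while C1-C6, C9-C3 and C4-C5 each drop to a single bond. The drawn product holds a six-membered carbon ring, C1, C6, C9, C3, C5 and C4, fused to a five-membered ring that contains the oxygen atom. The methoxy group stays on C6, and the trifluoromethyl group stays on C4. C3, C4 and C5 are stereocentres in the drawn product.

Now you need the conventions for the numbers. What follows is electronic energy at B3LYP-D3(BJ)/def2-SVP in the gas phase wherever nothing else is named, with each barrier counted from the minimum at the reactant end of the path. Charges are IAO charges and bond orders are Wiberg bond orders in the IAO basis.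

Walk along the path from the reactant end, with C1-C4 and C3-C5 as your two gauges: 26% into the stretch of the path in which the bonds change, the electronic energy at B3LYP-D3(BJ)/def2-SVP in the gas phase stands at 14.0 kcal/mol above the minimum at the reactant end of the path; C1-C4 is 2.59 Å long (bond order 0.12), C3-C5 is 2.40 Å long (0.13).

Where does the transition state lie? The transition state comes at 50% of the stretch of the path in which the bonds change. Judged by how far the bond changes have come, the transition state is early. The path has a single stage. At this saddle point the ring fusion is trans.

How high is the climb? The calculation finds a barrier in electronic energy above the minimum at the reactant end of the path at B3LYP-D3(BJ)/def2-SVP in the gas phase that comes to 18.4 kcal/mol. Right beside it stands a barrier in electronic energy above the minimum at the reactant end of the path at ωB97M-V/def2-TZVP//B3LYP-D3(BJ)/def2-SVP in the gas phase that comes to 23.3 kcal/mol.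

How long are C1-C4 and C3-C5 beyond the saddle point? 76% into the stretch of the path in which the bonds change, the electronic energy at B3LYP-D3(BJ)/def2-SVP in the gas phase stands at 5.0 kcal/mol above the minimum at the reactant end of the path; C1-C4 is 2.02 Å long (bond order 0.74), C3-C5 is 1.83 Å long (0.76). At 76% of that stretch the path is not yet at its end: the energy there lies 36.9 kcal/mol above the minimum at the product end of the path. The calculation gives a reaction energy of -31.9 kcal/mol in electronic energy between the minima at the two ends of the path at B3LYP-D3(BJ)/def2-SVP in the gas phase.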